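`COC(=O)[C:3]1=[CH:4][CH:9]=[CH:6]C1.c1coc([CH:5]=[O:1])n1`

In this series of cycloadditions only one position varies: the group on C3 of the five-membered ring diene, which is methoxycarbonyl, methyl, methoxy, ethyl or chloro. The methoxycarbonyl member is drawn in full as `COC(=O)[C:3]1=[CH:4][CH:9]=[CH:6]C1.c1coc([CH:5]=[O:1])n1>>COC(=O)[C@@:3]12C[C@@H:6]([CH:9]=[CH:4]1)[C@@H:5](c1ncco1)[O:1]2`, and its partner, `O=Cc1ncco1`, stays the same across the series. The other dienes are `CC1=CC=CC1` (methyl), `COC1=CC=CC1` (methoxy), `CCC1=CC=CC1` (ethyl) and `ClC1=CC=CC1` (chloro).

All five members share their bond changes. C6-C5 forms between a ring carbon and the carbonyl carbon of the partner, and C3-O1 forms between the substituted ring carbon and the carbonyl oxygen. At the transition state the reacting atoms form a ring of six atoms. In the drawn product C5-O1 drops to a single bond, C4-C3 drops to a single bond, C6-C9 drops to a single bond, and C9-C4 rises to a double bond. The ring methylene between C3 and C6 ends up as a one-carbon bridge.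

The varied group sits on a reacting atom itself: C3 takes up O1, while C6, the atom that takes up C5, bears a hydrogen in every member. As drawn, the members can be grouped by the atom joined to C3: a saturated carbon in the methyl and ethyl members, a carbonyl carbon in the methoxycarbonyl member, an oxygen in the methoxy member, and a chlorine in the chloro member.

How high is the barrier in each member, and which other quantity changes along with it? Unless something else is named, barriers are counted from the separated molecules and given in electronic energy, in the gas phase, at ωB97M-V/def2-TZVP//B3LYP-D3(BJ)/def2-SVP. In rising order of the barrier in electronic energy above the separated molecules at ωB97M-V/def2-TZVP//B3LYP-D3(BJ)/def2-SVP in the gas phase: the methoxy member, 9.9 kcal/mol; the methyl member, 13.2 kcal/mol, and the ethyl member, 13.4 kcal/mol, about the same; the chloro member, 16.3 kcal/mol; the methoxycarbonyl member, 19.4 kcal/mol. Across the five dienes the computed barriers span a range of 9.5 kcal/mol between the lowest and the highest value of the barrier in electronic energy above the separated molecules at ωB97M-V/def2-TZVP//B3LYP-D3(BJ)/def2-SVP in the gas phase in the series.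

The first candidate is the energy of the whole reaction, from the two molecules to the bridged product. In rising order of the reaction energy in electronic energy between the separate, relaxed molecules of the two sides at ωB97M-V/def2-TZVP//B3LYP-D3(BJ)/def2-SVP in the gas phase: the ethyl member, -15.1 kcal/mol, and the methoxy member, -15.1 kcal/mol, and the methyl member, -14.9 kcal/mol, about the same; the chloro member, -13.6 kcal/mol; the methoxycarbonyl member, -7.6 kcal/mol. Does the reaction energy go along with the barrier here?

Among the five members, in every pair that differs in both, the lower barrier in electronic energy above the separated molecules at ωB97M-V/def2-TZVP//B3LYP-D3(BJ)/def2-SVP in the gas phase goes with the lower reaction energy between the separate, relaxed molecules of the two sides; in two further pairs the barrier differs though the reaction energy does not.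

By bond order is meant the Wiberg bond order in the IAO basis, by charge the IAO charge, at B3LYP-D3(BJ)/def2-SVP. The atom taken up by C3 is O1, and its charge comes next. In rising order of the charge on O1 at the transition state: the methoxy member, -0.52 e; the ethyl member, -0.47 e, and the methyl member, -0.47 e, and the chloro member, -0.46 e, and the methoxycarbonyl member, -0.45 e, about the same. On the atom that bears the varied group, in rising order of the charge on C3 at the transition state: the methoxycarbonyl member, 0.10 e, and the chloro member, 0.12 e, about the same; the ethyl member, 0.17 e, and the methyl member, 0.17 e, about the same; the methoxy member, 0.33 e. Does the charge on C3 go along with the barrier here?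

Among the five members, in every pair that differs in both, the lower barrier in electronic energy above the separated molecules at ωB97M-V/def2-TZVP//B3LYP-D3(BJ)/def2-SVP in the gas phase goes with the more positive charge on C3 at the transition state; in one further pair the barrier differs though that charge does not.

The two new bonds come next. In rising order of the length of C3-O1 at the transition state: the ethyl member, 2.02 Å, and the methoxycarbonyl member, 2.02 Å, and the chloro member, 2.03 Å, and the methyl member, 2.03 Å, about the same; the methoxy member, 2.13 Å. For the methoxy member the optimised structure has 1.92 Å for C6-C5 and 2.13 Å for C3-O1 at the transition state of the methoxy member, and C6-C5 is further along than C3-O1 at the transition state of the methoxy member. The methoxycarbonyl member has 1.93 Å for C6-C5 and 2.02 Å for C3-O1 at the transition state of the methoxycarbonyl member, and at the transition state of the methoxycarbonyl member, C3-O1 is less advanced than C6-C5. Seen along the whole path, the transition state is central in all five members.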